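`CCO[C:6](OCC)=[C:8]=O.C[C:5]#[CH:2]`

Two ethoxy groups sit on C6 and a methyl group sits on C5 in the reaction as drawn: `CCO[C:6](OCC)=[C:8]=O.C[C:5]#[CH:2]>>CCO[C:6]1(OCC)[C:8](=O)[C:5](C)=[CH:2]1`. As drawn, from left to right, this step is a [2+2] cycloaddition of a ketene with an alkyne to a cyclobutenone.

What is each molecule? The left partner, `CCO[C:6](=[C:8]=O)OCC`, is a ketene: C6, C8 and an oxygen atom stand in a row, joined by two consecutive double bonds. C6 carries the two ethoxy groups, each bound through its oxygen, and C8 carries the ketene oxygen and no other group. The right partner, `[CH:2]#[C:5]C`, is propyne, an alkyne with a hydrogen on its end carbon C2 and a methyl group on C5. Both molecules are neutral, and neither holds a ring.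

Which atoms meet? Each partner has two different ends, and the drawing pairs them one way. C6, with its two ethoxy groups, is joined to C2, the carbon with the hydrogen. C8, the carbonyl carbon, is joined to C5, the carbon with the methyl group. Two bonds form: C6-C2 and C8-C5.

What becomes of the bonds already present between the reacting carbons? C6-C8 drops to a single bond. C5-C2, a triple bond in the alkyne, is a double bond in the product. No bond breaks, and no atom is lost.

What is new in the product? It holds a ring of four carbon atoms: C6 now bears its ethoxy groups and two ring bonds, C8 is a ring ketone, and the alkene carbons C5 and C2 bear the methyl group and the hydrogen.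

The geometries come from B3LYP-D3(BJ)/def2-SVP; the barriers, electronic energies in the gas phase, count from the separated molecules. Between B3LYP/def2-SVP and B3LYP-D3(BJ)/def2-SVP this step's barrier moves by -7.0 kcal/mol: from 15.9 kcal/mol to 8.9 kcal/mol. Over 51 steps of the class, computed alike, that change has a median of -6.5 kcal/mol; its middle eight tenths run from -8.1 kcal/mol to -4.7 kcal/mol: this step lies inside that span. The barrier at B3LYP/def2-SVP with the class's median added came within 1.8 kcal/mol of the barrier at B3LYP-D3(BJ)/def2-SVP in eight of ten or more of these steps: allow for as much on a next step of the class. This step's own sum, 9.4 kcal/mol, misses its barrier at B3LYP-D3(BJ)/def2-SVP by 0.5 kcal/mol: within the allowance; without the median added the miss is 7.0 kcal/mol; this step is one of the 51 steps counted.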